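Before any number, what does the drawing itself settle? The azide `[N-:6]=[N+:8]=[N:3]c1ccc(F)cc1` carries its para-fluorophenyl group on N3 and appears in both reactions. In the methoxy member, `Fc1ccc([N:3]=[N+:8]=[N-:6])cc1.CO[C:7]#[C:5]C>>CO[c:7]1[n:6][n:8][n:3](-c2ccc(F)cc2)[c:5]1C`, the alkyne has a methyl group on C5 and a methoxy group on C7. In the trifluoromethyl member, `Fc1ccc([N:3]=[N+:8]=[N-:6])cc1.C[C:5]#[C:7]C(F)(F)F>>C[c:5]1[n:3](-c2ccc(F)cc2)[n:8][n:6][c:7]1C(F)(F)F`, C5 again has its methyl group, and C7 has a trifluoromethyl group. The one change sits directly on a carbon that gains a bond: N6-C7 forms at C7, and N3-C5 forms at the neighbouring carbon.

What should that change do? The forecaster reasoned that the azide would behave as the nucleophile-like partner. It expected the trifluoromethyl group to pull down the empty orbital of the alkyne and to leave both new bonds electronically matched. The forecaster thought that the methoxy alkyne would be electron-rich and would have to run against the natural polarity of an aryl azide. The forecaster concluded that the trifluoromethyl member would have the lower barrier, and it guessed a size for the gap between the two members.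

What follows is electronic energy at ωB97M-V/def2-TZVP on geometries from B3LYP-D3(BJ)/def2-SVP in the gas phase wherever nothing else is named, with each barrier counted from the complex of the two partners. On the order of the two members, the blind forecast that the trifluoromethyl member would have the lower barrier holds: the barrier in electronic energy above the complex of the two partners at ωB97M-V/def2-TZVP//B3LYP-D3(BJ)/def2-SVP in the gas phase for the methoxy member, 28.3 kcal/mol, is higher than that for the trifluoromethyl member, 23.8 kcal/mol. The barrier in electronic energy above the complex of the two partners at ωB97M-V/def2-TZVP//B3LYP-D3(BJ)/def2-SVP in the gas phase of the methoxy member lies 4.5 kcal/mol above that of the trifluoromethyl member. The blind forecast of 3.0 kcal/mol for the gap by which the trifluoromethyl member would lie below the other, both barriers taken in electronic energy above the complex of the two partners at ωB97M-V/def2-TZVP//B3LYP-D3(BJ)/def2-SVP in the gas phase, came out 1.5 kcal/mol too small, which counts as a hit.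

What do the two transition states look like, bond by bond? Bond orders are Wiberg bond orders in the IAO basis, at B3LYP-D3(BJ)/def2-SVP. The transition state is early in both members. The changed group sits on C7, and the bond to question next is N6-C7. Set beside each other, the two members are about the same in the N6-C7 distance, the share of its change in bond order that N3-C5 has made and the share of its change in bond order that N6-C7 has made, all at the transition state. What of N3-C5, at the carbon with the methyl group? N3-C5 at the transition state of the methoxy member, 2.31 Å, is longer than that bond at the transition state of the trifluoromethyl member, 2.26 Å.

How do the two new bonds compare inside each member? N3-C5 at the transition state of the methoxy member, 2.31 Å, is longer than N6-C7, 2.15 Å. N6-C7 at the transition state of the trifluoromethyl member, 2.12 Å, is shorter than N3-C5, 2.26 Å, and N6-C7 and N3-C5 are about equally far along at the transition state of the trifluoromethyl member.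

Where does each path end? The reaction energy in electronic energy between the minima at the two ends of the path at ωB97M-V/def2-TZVP//B3LYP-D3(BJ)/def2-SVP in the gas phase for the trifluoromethyl member, -68.2 kcal/mol, is higher than that for the methoxy member, -74.4 kcal/mol.

One check remains: what do the barriers come to at the level used for the geometries? The methoxy member comes to a barrier of 23.6 kcal/mol in electronic energy above the complex of the two partners at B3LYP-D3(BJ)/def2-SVP in the gas phase for the methoxy member. The trifluoromethyl member comes to a barrier of 20.8 kcal/mol in electronic energy above the complex of the two partners at B3LYP-D3(BJ)/def2-SVP in the gas phase for the trifluoromethyl member.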